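The bonds to be made and changed can be read from the reaction `Fc1ccc([N:7]=[N+:3]=[N-:9])cc1.NC(=O)[CH:6]=[CH2:1]>>NC(=O)[C@H:6]1[N:9]=[N:3][N:7](c2ccc(F)cc2)[CH2:1]1`. As drawn, from left to right, this step is a 1,3-dipolar cycloaddition of an azide to an alkene. Two bonds form, N7-C1 and N9-C6. N7-N3 drops to a single bond, and C1-C6 drops to a single bond. N9-N3 is drawn as a double bond on both sides of the arrow. As drawn, no bond breaks, so every atom of the two partners ends up in the one product.

The azide partner is an aryl azide. Its three nitrogens form an unbranched chain, N7, N3 and N9, with N3 in the middle. N7 is bonded to a benzene ring, and that ring carries a fluorine para to the azide group. N9 is the terminal nitrogen and bears no substituent. The drawing places a formal positive charge on N3 and a formal negative charge on N9.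

The alkene partner is acrylamide. C1 is a methylene end, bearing two hydrogens and no other group. C6 bears one hydrogen and the primary amide group, which is attached through its carbonyl carbon.

The two new bonds pair the ends of the partners in one particular way. The aryl-bearing N7 joins the methylene carbon C1, and the unsubstituted terminal N9 joins the amide-bearing C6. In the transition state, the reacting atoms N7, N3, N9, C6 and C1 make up a ring of five atoms.

The product is a triazoline, a neutral ring of five atoms. Going round it, C6 is bonded to N9, N9 to N3, N3 to N7, N7 to C1, and C1 back to C6. The aryl group remains on N7 and the amide group remains on C6. C1 is now a ring methylene between N7 and C6. C6 is a stereocentre in the product and is drawn with one configuration. The formal charges of the azide are gone from the drawing, and the one double bond left in the ring joins N9 and N3.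

A bond's progress is the share made of its change in Wiberg bond order from end to end of the path; the energies, electronic, in the gas phase, at B3LYP-D3(BJ)/def2-SVP, count from the complex of the two partners. 18.5 kcal/mol is the barrier, -22.8 kcal/mol the reaction energy. The saddle point has N7-C1 at 2.09 Å (bond order 0.36) and N9-C6 at 2.21 Å (bond order 0.32). There the two forming bonds have come 35% of their way on the mean; in its class, 434 steps computed alike, the median is 35% and eight of ten lie between 26% and 39%: this step lies inside that span. These steps split at their median reaction energy, -21.0 kcal/mol: the more downhill half has its saddle points at a median of 34%, the other half at 37%: in this class the bonds have come less far at the saddle points of the more downhill steps; this step is of the more downhill half. Three classes computed alike, in the order of their median reaction energies, each with that median and with the median of how far the bonds have come at its saddle points: a retro-Diels-Alder loss of dinitrogen from the bicyclic adduct of an azine and an alkene, 196 steps: -35.2 kcal/mol, 39%; this step's class, 434 steps: -21.0 kcal/mol, 35%; a [2+2] cycloreversion of a beta-lactam to an alkene and an isocyanate, 34 steps: +13.8 kcal/mol, 66%. Eight of ten or more of the steps of this step's class keep within 9 points of its median; allow for as much on a next step of the class; less far the more downhill that next step is.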